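`o1[cH:5][cH:6][cH:1][cH:7]1.CS(=O)(=O)[C:9]#[C:8]c1ccccc1`

I start with what is drawn. C9 and C8 are the two ends of the alkyne. C9 carries the methylsulfonyl group. C8 carries the phenyl group. On the other partner, C5 and C7 are the two furan carbons joined to the ring oxygen, and C6 and C1 lie between them.

The step as drawn: `o1[cH:5][cH:6][cH:1][cH:7]1.CS(=O)(=O)[C:9]#[C:8]c1ccccc1>>CS(=O)(=O)[C:9]1=[C:8](c2ccccc2)[C@@H:7]2O[C@H:5]1[CH:6]=[CH:1]2`.

I read the changes off that. Two bonds form, C5-C9 and C7-C8. C6-C1 rises to a double bond. C5-C6 and C1-C7 each drop to a single bond. The ring oxygen now bridges C5 and C7. At the transition state the reacting atoms form a ring of six atoms.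

As drawn, from left to right, this step is a Diels-Alder reaction with an alkyne as the dienophile. A second start with the sulfonyl group turned by a quarter turn about its bond to the alkyne carbon led to another saddle point, about as high in electronic energy (b3lyp-d3bj with def2-svp), so the saddle point given here is one of the two found, and its barrier is not shown to be the lowest.

Before any number, I set down what a blind forecaster made of this. The forecaster reasoned that the sulfonyl group would make the alkyne a good electron-poor partner for the electron-rich furan. It reasoned that this activation would bring the barrier well below that of an unactivated alkyne. The forecaster argued that giving up the stabilisation of the furan ring would cost energy, and that the bent transition geometry would add to the cost.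

For the reaction energy, the forecaster reasoned that turning a triple bond into a double bond and forming two carbon-carbon single bonds would pay strongly. It expected the spent furan stabilisation and the bridged product frame to count against that. It thought the ring geometry would partly compromise the conjugation between the sulfonyl-bearing double bond and the phenyl group.

Now I commit to a convention. Energies are given in electronic energy at ωB97M-V/def2-TZVP//B3LYP-D3(BJ)/def2-SVP in the gas phase and a barrier is counted from the separated molecules, unless something else is named. The saddle point stands at an 18.0 kcal/mol barrier above the separated molecules, in electronic energy at ωB97M-V/def2-TZVP//B3LYP-D3(BJ)/def2-SVP in the gas phase. The blind forecast of 22.0 kcal/mol for the barrier in electronic energy above the separated molecules at ωB97M-V/def2-TZVP//B3LYP-D3(BJ)/def2-SVP in the gas phase was 4.0 kcal/mol too high.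

Next question: where does the count start? The minimum at the reactant end of the path is the complex of the two partners. I take that as my second zero. The climb comes out as a 23.9 kcal/mol barrier above the complex of the two partners, in electronic energy at ωB97M-V/def2-TZVP//B3LYP-D3(BJ)/def2-SVP in the gas phase.

The distance between the two zeros comes next. Counted from the complex of the two partners the barrier in electronic energy at B3LYP-D3(BJ)/def2-SVP in the gas phase is 9.8 kcal/mol higher than counted from the separated molecules. The depth of the complex is no sharp number here: in a double-zeta basis close partners borrow each other's basis functions, and that lowers both the complex and the transition state by a few kcal/mol against the separated molecules.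

Now I keep the structures fixed and change the method. Level after level on the same structures (the saddle point and the minima on both sides, from B3LYP-D3(BJ)/def2-SVP), the barrier in electronic energy above the separated molecules in the gas phase reads 10.2 kcal/mol at B3LYP-D3(BJ)/def2-SVP, 10.1 kcal/mol at B3LYP-D3(BJ)/6-31G(d), 15.5 kcal/mol at B3LYP-D3(BJ)/def2-TZVP, 19.7 kcal/mol at ωB97X-D/def2-TZVP and 18.0 kcal/mol at ωB97M-V/def2-TZVP.

I take each shift in turn. In electronic energy in the gas phase, the change from B3LYP-D3(BJ)/def2-SVP to B3LYP-D3(BJ)/6-31G(d)//B3LYP-D3(BJ)/def2-SVP moves the barrier, counted from the separated molecules, by 0.1 kcal/mol: the two values count as about the same. Then, in electronic energy in the gas phase, the change from B3LYP-D3(BJ)/def2-SVP to B3LYP-D3(BJ)/def2-TZVP//B3LYP-D3(BJ)/def2-SVP raises the barrier, counted from the separated molecules, by 5.3 kcal/mol. And to finish this set, in electronic energy in the gas phase, the change from B3LYP-D3(BJ)/def2-SVP to ωB97X-D/def2-TZVP//B3LYP-D3(BJ)/def2-SVP raises the barrier, counted from the separated molecules, by 9.5 kcal/mol.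

Where does the step lead? The path ends with a reaction energy of -15.6 kcal/mol between the minima at the two ends of the path, in electronic energy at ωB97M-V/def2-TZVP//B3LYP-D3(BJ)/def2-SVP in the gas phase. The same path has a reaction energy of -12.7 kcal/mol between the minima at the two ends of the path, in electronic energy at B3LYP-D3(BJ)/def2-SVP in the gas phase. The step delivers a reaction energy of -21.5 kcal/mol between the separate, relaxed molecules of the two sides, in electronic energy at ωB97M-V/def2-TZVP//B3LYP-D3(BJ)/def2-SVP in the gas phase. The blind forecast of -22.0 kcal/mol for the reaction energy in electronic energy between the separate, relaxed molecules of the two sides at ωB97M-V/def2-TZVP//B3LYP-D3(BJ)/def2-SVP in the gas phase was 0.5 kcal/mol too low, which counts as a hit.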